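Let us start with the bonds. In `N#Cc1ccc([C@H:1]([O:6][CH:8]=[CH2:3])[CH:2]=[CH2:9])cc1` one bond has to be made and one has to go: C3-C9 forms, and O6-C1 breaks. Look at where these atoms stand. C1 carries the ring with the cyano group, the oxygen O6 and the vinyl group that begins at C2 and ends at C9. O6 leads on to C8, and C8 to the methylene end C3. So the two chain ends, C3 and C9, are the atoms that have to meet.

What happens to the bonds in between? Read them off the product, `N#Cc1ccc(/[CH:1]=[CH:2]\[CH2:9][CH2:3][CH:8]=[O:6])cc1`. C8-O6 rises to a double bond, and you now have an aldehyde. C1-C2 rises to a double bond next to the aryl ring. C3-C8 drops to a single bond, and C2-C9 drops to a single bond.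

How are the atoms arranged at the saddle point? There the reacting atoms form a ring of six atoms, in a boat shape. The saddle point and the minima on both sides of it were optimised at B3LYP-D3(BJ)/def2-SVP in the gas phase. Every other level you will meet today is a single point on those geometries.

Now the questions. How high is the barrier, and how does the number differ when you name another level? Before any energy you need the convention: unless something else is named, an energy here is an electronic energy at B3LYP-D3(BJ)/def2-SVP in the gas phase, and a barrier is counted from the reactant at its lowest located minimum.

Take the shifts before the barriers themselves, one level after another. We begin with the Pople basis set, in the variant that carries no dispersion term: going from B3LYP-D3(BJ)/def2-SVP to B3LYP/6-31G(d)//B3LYP-D3(BJ)/def2-SVP, in electronic energy in the gas phase, moves the barrier, counted from the reactant at its lowest located minimum, by 0.2 kcal/mol, which counts as about the same. And with the dispersion term kept? Here going from B3LYP-D3(BJ)/def2-SVP to B3LYP-D3(BJ)/6-31G(d)//B3LYP-D3(BJ)/def2-SVP, in electronic energy in the gas phase, lowers the barrier, counted from the reactant at its lowest located minimum, by 2.0 kcal/mol. Next a level of a different name, with a triple-zeta basis set: going from B3LYP-D3(BJ)/def2-SVP to M06-2X/def2-TZVP//B3LYP-D3(BJ)/def2-SVP, in electronic energy in the gas phase, raises the barrier, counted from the reactant at its lowest located minimum, by 8.5 kcal/mol. What about the fourth? For it, going from B3LYP-D3(BJ)/def2-SVP to ωB97X-D/def2-SVP//B3LYP-D3(BJ)/def2-SVP, in electronic energy in the gas phase, raises the barrier, counted from the reactant at its lowest located minimum, by 8.1 kcal/mol.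

With the shifts in your notes, write down the barriers in the same order of levels: the barrier in electronic energy above the reactant at its lowest located minimum in the gas phase, always with the saddle point and the minima on both sides as optimised at B3LYP-D3(BJ)/def2-SVP, comes to 29.3 kcal/mol at B3LYP-D3(BJ)/def2-SVP, 29.6 kcal/mol at B3LYP/6-31G(d), 27.4 kcal/mol at B3LYP-D3(BJ)/6-31G(d), 37.8 kcal/mol at M06-2X/def2-TZVP and 37.5 kcal/mol at ωB97X-D/def2-SVP.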